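`CC[C:9]([CH:2]=[CH2:8])=[N+:5]=[N-:6]`

Notes to self: ring closure of a vinyl diazo compound. C9 is the carbon everything hangs on, with an ethyl group, a vinyl group and the diazo group all attached to it. The vinyl group is C2, which bears one hydrogen, and the methylene end C8, which bears two. The diazo group is N5, drawn with the positive formal charge, and the terminal N6, drawn with the negative one. The step as drawn: `CC[C:9]([CH:2]=[CH2:8])=[N+:5]=[N-:6]>>CC[C:9]1=[CH:2][CH2:8][N:6]=[N:5]1`.

Read along the reactant and there is an unbranched chain of five atoms: C8, C2, C9, N5, N6. Its ends are the methylene carbon and the terminal nitrogen, and the product joins exactly those two. The product `CC[C:9]1=[CH:2][CH2:8][N:6]=[N:5]1` is a five-membered ring. Walking round it from the ethyl-bearing carbon gives C9, C2, C8, N6, N5 and back to C9. Reactant and product are isomers: no atom leaves and no hydrogen changes place.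

Now the bookkeeping. The reactant is drawn with three double bonds: one in the vinyl group and two in the diazo group. The product is drawn with two: one between C9 and C2, one between the ring nitrogens. The carbon-carbon double bond therefore ends up one position along the chain, and C9 gives up its double bond to N5. C8 becomes a ring methylene, joined to C2 and N6. N6 gains C8 as a neighbour, while N5 keeps C9 and N6 as its neighbours. The formal charges of the diazo group are gone in the product, which is drawn neutral at every atom. The ethyl group stays on C9 from start to end.

No structure was relaxed in a solvent: each number there rests on single points at the gas-phase geometries and is set against the gas phase; energies are electronic, at B3LYP-D3(BJ)/def2-SVP, the barrier counted from the minimum at the reactant end of the path; 0.5 kcal/mol or less counts as about the same. For the ring closure the calculation gives a barrier of 24.0 kcal/mol in the gas phase. With the conductor-like model, acetonitrile lowers the barrier by 0.5 kcal/mol; toluene lowers it by 0.2 kcal/mol: both count as about the same as in the gas phase. With SMD, acetonitrile lowers the barrier by 1.0 kcal/mol; toluene lowers it by 0.7 kcal/mol. For each solvent the two continuum models, the conductor-like one and SMD, give barriers within 0.5 kcal/mol of each other. By charge is meant the IAO charge. The labelled atoms are the vinyl carbons C2 and C8, the ethyl-bearing carbon C9 and the diazo nitrogens N5 and N6: C8-N6 forms, C2-C9 rises to a double bond, C8-C2 drops to a single bond and C9-N5 drops to a single bond. Signs aside, the labelled atoms bear 0.26 e less charge at the transition state than at the reactant end of the path. In every 100 steps computed alike whose labelled atoms bear over 0.10 e less charge, signs aside, at the transition state, acetonitrile in the conductor-like model lowers the barrier in 31, raises it in 33 and leaves it about the same in 36: this step belongs to the 36 with about the same barrier; in SMD acetonitrile lowers this step's barrier.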